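`CC(=O)O[C:2]1=[CH:4][CH2:1]S[CH2:9]1`

In the reaction as drawn, an acetoxy group sits on the ring carbon C2 through its ester oxygen, and the ring sulfur stands next to both C1 and C9: `CC(=O)O[C:2]1=[CH:4][CH2:1]S[CH2:9]1>>CC(=O)O[c:2]1[cH:4][cH:1]s[cH:9]1.[H][H]`. As drawn, from left to right, this step is a loss of dihydrogen from a five-membered ring (a 1,4-elimination across the ring).

The starting material, `CC(=O)O[C:2]1=[CH:4][CH2:1]S[CH2:9]1`, is one molecule with one ring of five atoms, running round as C2, C4, C1, the sulfur and C9. C2 and C4 share the one ring double bond. C2 bears the acetoxy group and C4 bears a single hydrogen. C1 and C9 are both methylene carbons, each bonded to the sulfur on one side. C1 is joined to C4 on its other side, and C9 is joined to C2. One hydrogen on C1 is named H1 and one hydrogen on C9 is named H9; the other hydrogen on each of these carbons stays in place. No bond inside the acetoxy group changes. Both bonds from the sulfur to carbon stand on the right-hand side as well.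

Two bonds break: H1-C1 and C9-H9. One bond forms: H1-H9, and this pair of hydrogens leaves the ring as `[H][H]`. The ring keeps its five atoms, and three of its carbon-carbon bonds change. C1-C4 rises to a double bond. C2-C9 rises to a double bond. C4-C2 drops to a single bond. The ring product, `CC(=O)O[c:2]1[cH:4][cH:1]s[cH:9]1`, is a thiophene with the acetoxy group on C2, and C1 and C9 now bear one hydrogen each.

In this class one molecule passes through the saddle point; level, geometries and harmonic frequencies: B3LYP-D3(BJ)/def2-SVP, gas phase; both barriers count from the reactant at its lowest located minimum. The energy that vibrations keep at absolute zero, the zero-point energy, differs between starting point and saddle point: that difference is added. In electronic energy 61.6 kcal/mol, with zero-point energy 56.9 kcal/mol: this reaction's correction comes to -4.7 kcal/mol. Four in five of 159 counted reactions of the class show a correction from -5.1 kcal/mol to -4.5 kcal/mol, median -4.6 kcal/mol. What to try on a further reaction of the class: take off 4.6 kcal/mol, allow a margin of 0.5 kcal/mol; at least four cases in five stayed inside that. 61.6 kcal/mol less 4.6 kcal/mol leaves 57.0 kcal/mol; computed: 56.9 kcal/mol; the gap, 0.1 kcal/mol, lies inside the margin.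

How often such an estimate holds was counted on some computed cases of the class; for further cases it may hold less often.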